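`C/[CH:10]=[CH:6]/Br.CC(C)[C:2](=[O:1])[O:3][OH:5]`

How high is the barrier for this step, and how far does the number differ from one level of theory to another?

Let us start with the structures. On the alkene, C6 carries the bromine and C10 carries the methyl group. In the peracid, O5 carries H5 and is bonded to O3, and O3 is bonded to C2, which bears the carbonyl oxygen O1 and the isopropyl group. Here is the step as drawn: `C/[CH:10]=[CH:6]/Br.CC(C)[C:2](=[O:1])[O:3][OH:5]>>C[C@H:10]1[C@H:6](Br)[O:5]1.CC(C)[C:2]([OH:1])=[O:3]`. As drawn, from left to right, this step is an epoxidation of an alkene by a peracid (the Prilezhaev reaction).

Comparing the two sides, C10-O5 and C6-O5 form, so O5 ends up bonded to both alkene carbons in a three-membered ring. O5-O3 and O5-H5 break, and H5-O1 forms, so H5 moves onto O1. C10-C6 drops to a single bond. C2-O1 drops to a single bond, and O3-C2 rises to a double bond. The bromine and the methyl group stay on their carbons. Two questions stay open: how high does the saddle point between these sides lie, and how far does that height differ from level to level?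

The saddle point and the minima on both sides were optimised at B3LYP-D3(BJ)/def2-SVP, and every other level here is a single point on those geometries. The level is B3LYP-D3(BJ)/def2-SVP in the gas phase, the energies are given in electronic energy and a barrier is counted from the separated molecules, unless something else is named. For the saddle point, the calculation finds a barrier that comes to 14.5 kcal/mol in electronic energy above the separated molecules at B3LYP-D3(BJ)/def2-SVP in the gas phase. The next single point brings a barrier that comes to 18.7 kcal/mol in electronic energy above the separated molecules at B3LYP/def2-SVP//B3LYP-D3(BJ)/def2-SVP in the gas phase. A change of functional and basis set opens with a barrier that comes to 29.1 kcal/mol in electronic energy above the separated molecules at M06-2X/6-31G(d)//B3LYP-D3(BJ)/def2-SVP in the gas phase. The remaining single point returns a barrier that comes to 30.9 kcal/mol in electronic energy above the separated molecules at M06-2X/def2-TZVP//B3LYP-D3(BJ)/def2-SVP in the gas phase.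

Now the reaction energies, in the same order of levels. Between the two sides of the arrow, the optimising level places a reaction energy of -49.3 kcal/mol in electronic energy between the separate, relaxed molecules of the two sides at B3LYP-D3(BJ)/def2-SVP in the gas phase. The next single point brings a reaction energy of -49.4 kcal/mol in electronic energy between the separate, relaxed molecules of the two sides at B3LYP/def2-SVP//B3LYP-D3(BJ)/def2-SVP in the gas phase. Then comes a reaction energy of -54.8 kcal/mol in electronic energy between the separate, relaxed molecules of the two sides at M06-2X/6-31G(d)//B3LYP-D3(BJ)/def2-SVP in the gas phase. The remaining single point returns a reaction energy of -53.8 kcal/mol in electronic energy between the separate, relaxed molecules of the two sides at M06-2X/def2-TZVP//B3LYP-D3(BJ)/def2-SVP in the gas phase.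

Back to the barrier, with each single point set against the level of the geometries. Starting from the same structures, going from B3LYP-D3(BJ)/def2-SVP to B3LYP/def2-SVP//B3LYP-D3(BJ)/def2-SVP, in electronic energy in the gas phase, raises the barrier, counted from the separated molecules, by 4.2 kcal/mol. Then, on those structures again, going from B3LYP-D3(BJ)/def2-SVP to M06-2X/6-31G(d)//B3LYP-D3(BJ)/def2-SVP, in electronic energy in the gas phase, raises the barrier, counted from the separated molecules, by 14.6 kcal/mol. And for the remaining single point, going from B3LYP-D3(BJ)/def2-SVP to M06-2X/def2-TZVP//B3LYP-D3(BJ)/def2-SVP, in electronic energy in the gas phase, raises the barrier, counted from the separated molecules, by 16.4 kcal/mol. Outside that comparison, ωB97M-V/def2-TZVP, which benchmarks usually find more accurate, gives this step a barrier of 27.1 kcal/mol on the same geometries.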